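`CC(C)/[CH:4]=[S+:5]/[O-:6].N#Cc1cccc([C:1]#[CH:8])c1`

An isopropyl group sits on C4, which also bears one hydrogen and is double-bonded to S5. S5 carries O6, with a formal plus charge on sulfur and a formal minus charge on oxygen. In the other molecule a benzene ring sits on C1 of the alkyne, with a cyano group meta to the alkyne, and C8 is the terminal carbon with its hydrogen.

What happens when the two meet? The reaction as drawn is `CC(C)/[CH:4]=[S+:5]/[O-:6].N#Cc1cccc([C:1]#[CH:8])c1>>CC(C)[C@H:4]1[S:5][O:6][CH:8]=[C:1]1c1cccc(C#N)c1`. As drawn, from left to right, this step is a 1,3-dipolar cycloaddition of a sulfine (a thiocarbonyl oxide) to an alkyne. Two bonds form, C4-C1 and O6-C8. C4-S5 drops to a single bond, and C1-C8 goes from a triple bond to a double bond. The drawn product has a five-membered ring.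

How high should the climb be, judged from the structures alone? The forecaster reasoned that sulfines are only moderately reactive dipoles and that alkynes are poor partners for them. It reasoned that the dipole must bend and give up part of its delocalisation on the way up. The cyano group should lower the alkyne orbitals and help somewhat.

And how much energy should the step release? The forecaster reasoned that two strong bonds replace one alkyne bond and the weak second bond between carbon and sulfur. It expected the ring to keep a weak sulfur-oxygen single bond. The step should be clearly downhill, though not enormously so.

What does the calculation say about the climb? Energies are given in electronic energy at ωB97M-V/def2-TZVP//B3LYP-D3(BJ)/def2-SVP in the gas phase, unless something else is named, and a barrier is counted from the separated molecules. The calculation gives a barrier of 20.7 kcal/mol in electronic energy above the separated molecules at ωB97M-V/def2-TZVP//B3LYP-D3(BJ)/def2-SVP in the gas phase. The blind forecast of 17.0 kcal/mol for the barrier in electronic energy above the separated molecules at ωB97M-V/def2-TZVP//B3LYP-D3(BJ)/def2-SVP in the gas phase came out 3.7 kcal/mol too low.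

Where else can the count start? The climb then comes out as a barrier of 26.0 kcal/mol in electronic energy above the complex of the two partners at ωB97M-V/def2-TZVP//B3LYP-D3(BJ)/def2-SVP in the gas phase. The two zeros can also be set side by side at the level of the geometries. Counted from the complex of the two partners the barrier in electronic energy at B3LYP-D3(BJ)/def2-SVP in the gas phase is 8.1 kcal/mol higher than counted from the separated molecules. Keep basis-set superposition in mind: with a double-zeta basis, partners that sit close use each other's basis functions, so the complex and the saddle point both come out a few kcal/mol too low relative to the separated molecules.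

What does the level of theory do to the same geometries? The barrier in electronic energy above the separated molecules in the gas phase, always with the saddle point and the minima on both sides as optimised at B3LYP-D3(BJ)/def2-SVP, comes to 9.1 kcal/mol at B3LYP-D3(BJ)/def2-SVP, 15.0 kcal/mol at M06-2X/6-311+G(d,p), 8.3 kcal/mol at PBE0-D3(BJ)/def2-SVP, 17.3 kcal/mol at ωB97X-D/6-311+G(d,p) and 20.7 kcal/mol at ωB97M-V/def2-TZVP. Each shift starts from the level of the geometries. First, going from B3LYP-D3(BJ)/def2-SVP to M06-2X/6-311+G(d,p)//B3LYP-D3(BJ)/def2-SVP, in electronic energy in the gas phase, raises the barrier, counted from the separated molecules, by 5.9 kcal/mol. Next, going from B3LYP-D3(BJ)/def2-SVP to ωB97X-D/6-311+G(d,p)//B3LYP-D3(BJ)/def2-SVP, in electronic energy in the gas phase, raises the barrier, counted from the separated molecules, by 8.2 kcal/mol. Finally, going from B3LYP-D3(BJ)/def2-SVP to PBE0-D3(BJ)/def2-SVP//B3LYP-D3(BJ)/def2-SVP, in electronic energy in the gas phase, moves the barrier, counted from the separated molecules, by 0.8 kcal/mol, which counts as about the same.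

Where does the step lead? The two sides stand at a reaction energy of -53.1 kcal/mol in electronic energy between the separate, relaxed molecules of the two sides at ωB97M-V/def2-TZVP//B3LYP-D3(BJ)/def2-SVP in the gas phase. The blind forecast of -42.0 kcal/mol for the reaction energy in electronic energy between the separate, relaxed molecules of the two sides at ωB97M-V/def2-TZVP//B3LYP-D3(BJ)/def2-SVP in the gas phase came out 11.1 kcal/mol too high. The path itself ends with a reaction energy of -47.8 kcal/mol in electronic energy between the minima at the two ends of the path at ωB97M-V/def2-TZVP//B3LYP-D3(BJ)/def2-SVP in the gas phase. The geometries' own level gives a reaction energy of -58.6 kcal/mol in electronic energy between the minima at the two ends of the path at B3LYP-D3(BJ)/def2-SVP in the gas phase.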